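`O=[C:5]=[CH:8]Br.CC(C)[C:9](C)=[C:6]=O`

One partner carries a bromine and a hydrogen on C8, right next to its ketene carbon C5; the other carries a methyl and an isopropyl group on C9, right next to its ketene carbon C6: `O=[C:5]=[CH:8]Br.CC(C)[C:9](C)=[C:6]=O>>CC(C)[C@:9]1(C)[C:5](=O)[C@@H:8](Br)[C:6]1=O`. Both partners are ketenes, so each has a central carbon double-bonded to oxygen on one side and to the substituted carbon on the other. C5 and C6 are those central carbons; C8 and C9 are the substituted ends. The product as drawn contains every atom of both partners, with nothing lost and no hydrogen moved. Its core is a four-membered ring of carbons, running C9, C5, C8, C6 and back to C9. The new bonds are C8-C6 and C5-C9, so each substituted end is tied to the central carbon of the other partner. C8-C5 drops to a single bond, and C9-C6 drops to a single bond. Two bonds form in the same step, and no bond breaks. Both oxygens stay on their carbons, so C5 and C6 end up as ketone carbons, with C8 and C9 between them in the ring. C8 and C9 share no bond in the product, and neither do C5 and C6. C8 ends up with its bromine, its hydrogen and ring bonds to C5 and C6. C9 ends up with its methyl group, its isopropyl group and ring bonds to the same two carbons. Both of these ring carbons are drawn as stereocentres.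

Each number in a solvent rests on single points at the gas-phase geometries, in electronic energy at B3LYP-D3(BJ)/def2-SVP, and is set against the gas phase; the barrier is counted from the complex of the two partners; up to 0.5 kcal/mol counts as about the same. The calculation finds a barrier of 24.0 kcal/mol in the gas phase. In acetonitrile the conductor-like model lowers the barrier by 4.5 kcal/mol and SMD lowers it by 4.6 kcal/mol. In toluene the conductor-like model lowers the barrier by 2.3 kcal/mol and SMD lowers it by 2.3 kcal/mol. In the conductor-like model the barrier comes out 2.2 kcal/mol lower in acetonitrile than in toluene. The charges are IAO charges. The labelled atoms are C5, C6, C8 and C9, the ring carbons of the product as drawn; at them C8-C6 and C5-C9 form, and C8-C5 and C9-C6 drop to single bonds. Signs aside, the labelled atoms bear 0.19 e less charge at the transition state than at the reactant end of the path. Of every 100 steps computed alike whose labelled atoms bear over 0.10 e less charge, signs aside, at the transition state, acetonitrile in the conductor-like model lowers the barrier in 31, leaves it about the same in 36 and raises it in 33: this step is one of the 31 with the lower barrier; in SMD acetonitrile lowers this step's barrier.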